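The forecaster thought first of a methoxy group shifting from one carbon of a double bond to its neighbour. What do the drawn structures themselves show? The reactant is `C[O:2][C:6](/[N:5]=[N:9]\O)=[CH2:8]` and the product is `C[O:2][CH2:8][C-:6]=[N+:5]=[N:9]O`. In the reactant O2 is bonded to C6, and C6 also bears N5 and the methylene carbon C8. In the product O2 is bonded to C8. C8-O2 forms. C6-O2 breaks. The three atoms O2, C6 and C8 make up the ring of the transition state. The product is drawn with a negative formal charge at C6 and a positive one at N5.

What would make such a shift possible at all? The forecaster reasoned that the azo unit next to C6 would take up the electrons left at that carbon. It pictured a bridged arrangement, with oxygen sitting over a developing nitrile imine carbon. How costly should that be? The forecaster argued that oxygen would have to detach in part from C6 before it could bond to C8. It reasoned further that the methoxy group would have to give up its conjugation with the double bond. It also judged that the charge-separated product should be no obvious improvement on the reactant. On the barrier, it expected a value above that of ordinary sigmatropic shifts but below outright bond homolysis.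

What of the geometry? The forecaster expected oxygen to bridge the two carbons almost evenly, with both carbon-oxygen distances stretched. It thought the breaking bond would be slightly the longer one, since the nitrile imine stabilisation at C6 should encourage departure. Because it held that making and breaking would be about equally advanced, it guessed a central transition state.

Now to what has to be known, beginning with where oxygen sits at the saddle point. The calculation gives 1.76 Å for C8-O2 and 1.51 Å for C6-O2 at the transition state. Distances alone say nothing on how much bonding each contact holds, and a definition is needed here: the charges are IAO charges and the bond orders are of Wiberg's kind, in the IAO basis, at B3LYP-D3(BJ)/def2-SVP on the data set's geometries. With that in hand, the calculation gives a C8-O2 bond order of 0.62 at the transition state and a C6-O2 bond order of 0.77. On how far each has come: C8-O2 stands at 60% of its change in bond order, and C6-O2 stands at 27% of its change in bond order. Making thus runs ahead of breaking, whereas the forecaster had guessed that they would be about equally advanced. For the pair as a whole, the two forming and breaking bonds have made 43% of their change in bond order on average. What has become of the neighbouring bonds in the same picture? The calculation gives a C6-C8 bond order of 1.17, a C6-N5 bond order of 1.47 and an N9-N5 bond order of 1.68.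

How high does the saddle point stand? A convention must be fixed for that question: energies are given in electronic energy at B3LYP-D3/TZVP in the gas phase, unless something else is named, and a barrier is counted from the reactant as the data set optimised it on its own. The energies are the RGD1 data set's own, at B3LYP-D3/TZVP; the set assigned the saddle point to this reaction with a trained classifier and reports no path followed from it at a DFT level; bond orders and charges are ours, at B3LYP-D3(BJ)/def2-SVP on the data set's geometries. The calculation gives a barrier of 81.1 kcal/mol in electronic energy at B3LYP-D3/TZVP in the gas phase (above the reactant as the data set optimised it on its own). How do the two sides compare? The calculation gives a reaction energy of 30.0 kcal/mol in electronic energy at B3LYP-D3/TZVP in the gas phase (between the molecules of the two sides, each as the data set optimised it on its own). For the way back it gives a reverse barrier of 51.1 kcal/mol in electronic energy at B3LYP-D3/TZVP in the gas phase (above the product as the data set optimised it on its own).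

The guesses can now be taken one by one. On the height: the blind forecast of 45.0 kcal/mol for the barrier in electronic energy at B3LYP-D3/TZVP in the gas phase (above the reactant as the data set optimised it on its own) came out 36.1 kcal/mol too low. On the forming bond: the blind forecast of 1.90 Å for C8-O2 at the transition state came out 0.14 Å too long, which counts as a hit. On the breaking bond: the forecast of 1.95 Å for C6-O2 came out 0.44 Å too long. On the place of the saddle point between the two sides: the blind forecast that the transition state would be central holds: the transition state is central.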